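Start with the groups that sit on the reacting atoms in this reaction: `[H]/N=[C:9](/C)[NH2:3].N/[CH:7]=[CH:8]\N>>[H]/N=[C:9](/C)[C@H:7](N)[CH:8](N)[NH2:3]`. Sorted by what happens to the bonds, this step stands with steps that start from two molecules, from a public data set, recomputed alike, in which likewise a carbon-carbon bond forms, a carbon-nitrogen bond forms, a carbon-nitrogen bond breaks and a carbon-carbon double bond becomes a single bond. The sorting looks at the changing bonds and at which of them share an atom, at nothing beyond in the molecules; the members hold up to 10 non-hydrogen atoms.

What do you see on each partner? The amidine `[H]/N=[C:9](/C)[NH2:3]` has C9 as its central carbon, and C9 carries a methyl group, a double bond to an imine nitrogen with one hydrogen on it, and the amino nitrogen N3. The alkene `N/[CH:7]=[CH:8]\N` has an amino group on each end of its double bond, and C7 and C8 each bear one hydrogen as well. Which atoms connect? C9 meets C7, and the bond C9-C7 forms. N3 meets C8, and the bond N3-C8 forms. What gives way? The bond C9-N3 breaks, and C8-C7 drops to a single bond. At the saddle point the reacting atoms C9, C7, C8 and N3 form a ring of four atoms. What is new in the product, `[H]/N=[C:9](/C)[C@H:7](N)[CH:8](N)[NH2:3]`? C9 now bears C7 where it once bore N3, C7 bears C9 as its new neighbour beside its amino group and hydrogen, and C8 bears two amino groups.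

On geometries from B3LYP-D3(BJ)/def2-SVP throughout: electronic energies in the gas phase, with barriers from the separated molecules. At M06-2X/def2-TZVP this step's barrier is 54.8 kcal/mol, at ωB97M-V/def2-TZVP 53.7 kcal/mol: a move by -1.1 kcal/mol. Its class, 217 steps computed alike, has a median of -0.9 kcal/mol for that change, with eight of ten from -2.0 kcal/mol to +0.2 kcal/mol: this step lies inside that span. Here the allowance outweighs the class's median move, -0.9 kcal/mol; what carries over to a next step computed alike is the barrier at M06-2X/def2-TZVP plus the class's median, with an allowance of 1.1 kcal/mol, as an estimate of the barrier at ωB97M-V/def2-TZVP: eight of ten or more of the counted steps lay inside. If nothing is added, this step's barrier at M06-2X/def2-TZVP is 1.1 kcal/mol off the one at ωB97M-V/def2-TZVP; adding the median gives 53.9 kcal/mol and leaves 0.2 kcal/mol: within the allowance. The 217 steps counted include this step.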